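The forecaster in this case saw the two structures, the bonds that change, the level and the medium, and it saw no number from the calculation. The reaction as drawn is `[BH3-:4][NH3+:9].Clc1ccccc1[C:7](C1CC1)=[O:2]>>[BH2:4][NH2:9].Clc1ccccc1[C@@H:7](C1CC1)[OH:2]`. As drawn, from left to right, this step is a transfer of two hydrogens from an amine borane to a carbonyl group. Partner A is `[BH3-:4][NH3+:9]`, which bears H4, B4, H9 and N9, and partner B is `[O:2]=[C:7](c1ccccc1Cl)C1CC1`, which bears O2 and C7.

In partner A, B4 is joined to N9, H4 stands on B4 and H9 stands on N9. In partner B, C7 carries O2, a cyclopropyl group and a benzene ring with a chlorine ortho to the point of attachment. The cyclopropyl ring has three atoms. Two bonds form, H4-C7 and H9-O2, and two break, B4-H4 and H9-N9, while C7-O2 drops to a single bond. Both hydrogens leave partner A and both arrive on partner B. The products as drawn are `BN` and the alcohol `O[C@@H](c1ccccc1Cl)C1CC1`.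

The forecaster reasoned that the hydrogen on boron would move as a hydride to C7 while the hydrogen on nitrogen would move as a proton to O2. It reasoned that the hydride move should be the more demanding part. The forecaster expected the aryl ring to lower the electrophilicity at C7 through conjugation with the carbonyl group. The cyclopropyl group was thought to do the same by giving electron density to the carbonyl group through its bent bonds. The forecaster expected the ortho chlorine to twist the ring partly out of conjugation, and that twist should partly cancel the loss of electrophilicity. The forecaster expected the same chlorine to force partner A into a more obstructed approach to C7. On balance the forecaster expected a barrier above that of an aliphatic ketone without such substituents. It reasoned that neither hydrogen would be completely transferred at the transition state. The forecaster expected B4-H4 to be stretched from its starting length and H4-C7 to remain longer than a normal bond of that kind. The forecaster concluded that the transition state would be central, with the proton move less advanced than the hydride move.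

The first question is how high the path climbs. In what follows, unless something else is named, an energy here is an electronic energy at ωB97M-V/def2-TZVP on geometries from B3LYP-D3(BJ)/def2-SVP in the gas phase, and a barrier is counted from the separated molecules. The path has a single stage, and its transition state has a single imaginary frequency of 775i cm-1. The climb comes to a barrier of 6.5 kcal/mol in electronic energy above the separated molecules at ωB97M-V/def2-TZVP//B3LYP-D3(BJ)/def2-SVP in the gas phase. The blind forecast of 27.0 kcal/mol for the barrier in electronic energy above the separated molecules at ωB97M-V/def2-TZVP//B3LYP-D3(BJ)/def2-SVP in the gas phase was 20.5 kcal/mol too high. The step as a whole carries a -19.4 kcal/mol reaction energy in electronic energy between the separate, relaxed molecules of the two sides at ωB97M-V/def2-TZVP//B3LYP-D3(BJ)/def2-SVP in the gas phase.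

Among the frontier orbitals, the gap from the HOMO of partner A to the LUMO of partner B at B3LYP-D3(BJ)/def2-SVP, 5.7 eV, is smaller than the gap from the HOMO of partner B to the LUMO of partner A at B3LYP-D3(BJ)/def2-SVP, 7.2 eV. On the cost of reaching the geometry of the crossing, the electronic distortion energy of partner B at B3LYP-D3(BJ)/def2-SVP in the gas phase, 14.3 kcal/mol, is smaller than that of partner A, 18.9 kcal/mol. Against that cost stands an electronic interaction energy of -33.0 kcal/mol between the two distorted partners at the transition state at B3LYP-D3(BJ)/def2-SVP in the gas phase.

The geometry comes next, bond by bond. The new bond H4-C7 comes with an H4-C7 distance of 1.10 Å at the product end of the path and an H4-C7 distance of 1.42 Å at the transition state. The forecast of 1.45 Å for H4-C7 was 0.03 Å too long, which counts as a hit. Next comes the bond that H4 leaves, with a B4-H4 distance of 1.23 Å at the reactant end of the path and a B4-H4 distance of 1.35 Å at the transition state. The forecast of 1.38 Å for B4-H4 was 0.03 Å too long, which counts as a hit. For the other hydrogen the calculation has an H9-N9 distance of 1.04 Å at the reactant end of the path, then an H9-N9 distance of 1.14 Å at the transition state and an H9-O2 distance of 1.37 Å.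

Then the electrons. For the atoms and bonds below, the charges are IAO charges and the bond orders are of Wiberg's kind, in the IAO basis, at B3LYP-D3(BJ)/def2-SVP. Between the partners, partner A has given up 0.26 e of charge at the transition state, and partner B has taken up 0.26 e of charge at the transition state. The boron atom carries a charge of -0.35 e on B4 at the reactant end of the path and a charge of -0.17 e on B4 at the transition state. On the carbonyl oxygen the calculation has a charge of -0.45 e on O2 at the reactant end of the path and a charge of -0.56 e on O2 at the transition state. The two bonds that link the heavy atoms of the reacting centres show a bond order of 1.34 for C7-O2 and a bond order of 0.90 for B4-N9.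

Around H4, H4-C7 has made 42% of its change in bond order, and B4-H4 has made 46% of its change in bond order. B4-H4 and H4-C7 are about equally far along at the transition state. Around H9, H9-O2 has made 28% of its change in bond order at the transition state, and H9-N9 has made 28% of its change in bond order. The four forming and breaking bonds have made 36% of their change in bond order on average. The blind forecast that the transition state would be central does not hold: this is an early transition state.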